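The forecaster had a drawing and a list of the bonds that change, along with the level and the medium, and that was all: it had no energy, no distance and no charge from the calculation. The step as drawn is `CC(C)C[C:5]1=[CH:2][CH2:9]C[CH2:7]1>>CC(C)C[C:5]1=[CH:7]C[CH:9]=[CH:2]1.[H][H]`.

The step drawn here, read from left to right, is a loss of dihydrogen from a five-membered ring (a 1,4-elimination across the ring).

The drawing shows a ring of five carbons. C5 carries the isobutyl group and a double bond to C2. C2 is joined to C9, C5 is joined to C7, and a methylene group links C9 and C7. H9 sits on C9 and H7 sits on C7. H9-C9 and C7-H7 break, and H9-H7 forms. C9-C2 and C5-C7 rise to double bonds, and C2-C5 drops to a single bond. Anyone at the bench can read that much off the paper; heights and distances stay out of sight.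

The forecaster pictured both carbon-hydrogen bonds breaking in one go while H9 and H7 join. It reasoned that two strong carbon-hydrogen bonds would have to give way before the new hydrogen-hydrogen bond and the conjugation of the ring could pay back the cost. The forecaster expected a strongly uphill step in enthalpy. Two carbon-hydrogen bonds and a pi bond would be traded for one hydrogen-hydrogen bond and a conjugated pair of pi bonds. The forecaster concluded that such a step should have a transition state resembling the products. It expected the carbon-hydrogen bonds to be well stretched at that point. It expected the hydrogen-hydrogen distance to be already close to that of the free molecule. The forecaster inferred a figure for the barrier and a length each for C7-H7 and H9-H7. It concluded that the transition state would be late.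

Now to the calculation, and to the height of the climb. What follows is free energy (low modes after Grimme, 1 M) at ωB97M-V/def2-TZVP on geometries from B3LYP-D3(BJ)/def2-SVP in the gas phase wherever nothing else is named, with each barrier counted from the minimum at the reactant end of the path. Keeping the structures of the saddle point and of the minima on both sides as B3LYP-D3(BJ)/def2-SVP gave them, the barrier in free energy (low modes after Grimme, 1 M) above the minimum at the reactant end of the path in the gas phase is 56.4 kcal/mol at B3LYP-D3(BJ)/def2-SVP, 61.0 kcal/mol at B3LYP/6-31G(d), 59.1 kcal/mol at B3LYP-D3(BJ)/6-31G(d), 56.9 kcal/mol at PBE0-D3(BJ)/def2-SVP and 60.0 kcal/mol at ωB97M-V/def2-TZVP. The blind forecast of 58.0 kcal/mol for the barrier in free energy (low modes after Grimme, 1 M) above the minimum at the reactant end of the path at ωB97M-V/def2-TZVP//B3LYP-D3(BJ)/def2-SVP in the gas phase came out 2.0 kcal/mol too low, which counts as a hit.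

The far end of the path is the next question, with the diene formed and the hydrogen molecule gone. For the whole step the calculation has a reaction energy in free energy (low modes after Grimme, 1 M) between the minima at the two ends of the path at ωB97M-V/def2-TZVP//B3LYP-D3(BJ)/def2-SVP in the gas phase that comes to 23.0 kcal/mol.

What does a surrounding medium do to the climb? Going from the gas phase to the SMD (solvation model based on density) continuum model of acetonitrile at B3LYP-D3(BJ)/def2-SVP, in electronic energy, moves the barrier, counted from the reactant at its lowest located minimum, by 0.4 kcal/mol, which counts as about the same. For the other solvent, going from the gas phase to the SMD (solvation model based on density) continuum model of toluene at B3LYP-D3(BJ)/def2-SVP, in electronic energy, moves the barrier, counted from the reactant at its lowest located minimum, by 0.0 kcal/mol, which counts as about the same.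

On to the geometry, starting with the two bonds that break. The optimised reactant has an H9-C9 distance of 1.11 Å at the reactant end of the path and a C7-H7 distance of 1.11 Å. The saddle point has an H9-C9 distance of 1.58 Å at the transition state and a C7-H7 distance of 1.58 Å. The forecast of 1.45 Å for C7-H7 came out 0.13 Å too short. H9-C9 at the transition state, 1.58 Å, and C7-H7, 1.58 Å, are about the same.

The new bond comes next, and the same structure has an H9-H7 distance of 0.99 Å at the transition state. The forecast of 0.98 Å for H9-H7 came out 0.01 Å too short, which counts as a hit. The hydrogen molecule that leaves has an H9-H7 distance of 0.76 Å at the product end of the path.

Lengths tell only part of how far the atoms have travelled. The charges are IAO charges and the bond orders are of Wiberg's kind, in the IAO basis, at B3LYP-D3(BJ)/def2-SVP. The saddle point shows a bond order of 0.49 for H9-H7 at the transition state, next to a bond order of 0.39 for H9-C9 and a bond order of 0.39 for C7-H7. In the ring, the structure has a bond order of 1.40 for C9-C2, a bond order of 1.36 for C5-C7 and a bond order of 1.46 for C2-C5.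

The two hydrogens start out with a charge of 0.12 e on H9 at the reactant end of the path and a charge of 0.12 e on H7. At the saddle point they carry a charge of 0.00 e on H9 at the transition state and a charge of 0.01 e on H7.

How does the motion run? The path runs in one stage, and along the path H9-C9 and C7-H7 change together. H9-H7 has made 49% of its change in bond order at the transition state. H9-C9 has made 58% of its change in bond order. C7-H7 has made 58% of its change in bond order. On average the three forming and breaking bonds stand at 55% of their change in bond order. The blind forecast that the transition state would be late does not hold: the saddle point is central.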